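The question is how the ketene `O=C=C(Cl)Cl` and the terminal alkyne `C#CCc1ccccc1Cl` join, and in what order their bonds change along the path.

The answer starts at the reactant end, where each partner carries exactly the bonds drawn for it. The reaction as drawn is `O=[C:3]=[C:2](Cl)Cl.Clc1ccccc1C[C:1]#[CH:5]>>O=[C:3]1[C:2](Cl)(Cl)[C:1](Cc2ccccc2Cl)=[CH:5]1`. As drawn, from left to right, this step is a [2+2] cycloaddition of a ketene with an alkyne to a cyclobutenone.

In the ketene, C3 carries the oxygen and a double bond to C2, and C2 carries both chlorine atoms. In the alkyne, C5 is the terminal carbon with its hydrogen, and C1 carries the methylene group, which leads to a benzene ring with a chlorine atom ortho to that group. Two bonds form, C2-C1 and C3-C5. C2-C3 drops to a single bond. The triple bond C5-C1 stands as a double bond on the product side. The drawn product carries a four-membered ring with a ketone group, and the two chlorine atoms share one ring carbon, next to the carbonyl carbon. In that ring C3 is bonded to C2 and C5, and C1 to C2 and C5. The chlorinated benzene ring stays as drawn, linked to the new ring through its methylene group.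

Unless something else is named, an energy here is an electronic energy at B3LYP-D3(BJ)/def2-SVP in the gas phase and a barrier is counted from the complex of the two partners. The bond orders are of Wiberg's kind, in the IAO basis and the charges are IAO charges.

Take the pairs C2, C1 and C3, C5: once 1% of the stretch of the path in which the bonds change lies behind, the electronic energy at B3LYP-D3(BJ)/def2-SVP in the gas phase has come to 8.9 kcal/mol above the complex of the two partners; C2-C1 measures 3.01 Å (bond order 0.01), C3-C5 measures 2.38 Å (0.10).

Where does the transition state lie on this path? 21% of the stretch of the path in which the bonds change lies before the transition state.

How high does that transition state stand? The calculation gives a barrier of 15.2 kcal/mol in electronic energy above the complex of the two partners at B3LYP-D3(BJ)/def2-SVP in the gas phase. Beside it stands a barrier of 19.1 kcal/mol in electronic energy above the complex of the two partners at ωB97M-V/def2-TZVP//B3LYP-D3(BJ)/def2-SVP in the gas phase.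

How far have the two forming bonds come there? At the transition state the two forming bonds stand, on average, at 29% of their change in bond order; under 40% counts as early and over 60% as late, so it is early; the per cent of the stretch measures something else, the place on the way.

Which of the two new bonds has come further at that point? At the transition state, C3-C5 is further along than C2-C1.

Do C3-C5 and C2-C1 change together or one after the other? Along the path C3-C5 changes before C2-C1.

At which place in the stretch does each of them pass the midpoint of its change? C3-C5 reaches half of its change at 22% of the stretch of the path in which the bonds change, and C2-C1 reaches half of its change at 72% of that stretch. The path runs in two stages through a single transition state, with no minimum between them.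

Now the bond to look at is C2-C1, with C3-C5 beside it: once 75% of the stretch of the path in which the bonds change lies behind, the electronic energy at B3LYP-D3(BJ)/def2-SVP in the gas phase has come to 7.4 kcal/mol above the complex of the two partners; C2-C1 measures 2.18 Å (bond order 0.54), C3-C5 measures 1.52 Å (0.91).

The point at 75% of that stretch is not the path's end: its energy stands 60.6 kcal/mol above the minimum at the product end of the path. The step as a whole has a reaction energy that comes to -53.2 kcal/mol in electronic energy between the minima at the two ends of the path at B3LYP-D3(BJ)/def2-SVP in the gas phase.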